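`FC(F)c1ccc([C:5]#[N+:8][S-:6])cc1.N#C[C:7]#[C:9]C#N>>N#C[c:7]1[c:5](-c2ccc(C(F)F)cc2)[n:8][s:6][c:9]1C#N`

`O=C(c1ccc([C:5]#[N+:8][S-:6])cc1)C(F)(F)F.N#C[C:7]#[C:9]C#N>>N#C[c:7]1[c:5](-c2ccc(C(=O)C(F)(F)F)cc2)[n:8][s:6][c:9]1C#N`

Read from left to right, both reactions drawn here are of one class: each is a 1,3-dipolar cycloaddition of a nitrile sulfide to an alkyne.

Both the difluoromethyl member and the trifluoroacetyl member use the same alkyne, a chain of four carbon atoms and two terminal nitrogen atoms: C7 and C9 are joined by the inner triple bond, and each carries one cyano group. Both also have the same reacting unit in the other molecule. C5, bonded to a benzene ring, is triple-bonded to N8, which carries the formal positive charge, and N8 is bonded to S6, which carries the formal negative charge. Two bonds form in each reaction: C5-C7 and S6-C9. No bond is drawn as breaking: C5-N8 and C7-C9, each triple in the reactants, remain as bonds of the new ring. The one group that differs stands on the benzene ring, para to the ring carbon bonded to C5. In the difluoromethyl member it is a carbon bearing two fluorine atoms and one hydrogen atom. In the trifluoroacetyl member it is a carbonyl carbon bonded to the benzene ring and to a trifluoromethyl group. In neither member does this group stand on an atom that forms a bond or next to one; the benzene ring lies between it and C5. Each product holds a five-membered ring of three carbon atoms, one nitrogen atom and one sulfur atom. The ring runs through C5, N8, S6, C9 and C7 and back to C5. C5 bears the substituted benzene ring, and C7 and C9 each bear a cyano group.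

At 1.0 kcal/mol or less a gap counts as too close to call; the kind of energy and the medium stay the same throughout: electronic energy, in the gas phase; for either member a barrier is the height above the separated molecules; both levels use one set of geometries, optimised at B3LYP-D3(BJ)/def2-SVP. At M06-2X/def2-TZVP the barrier is 5.4 kcal/mol for the difluoromethyl member and 6.5 kcal/mol for the trifluoroacetyl member: the two lie 1.1 kcal/mol apart, and the difluoromethyl member has the lower barrier. The difluoromethyl member comes to a barrier of 3.4 kcal/mol at ωB97M-V/def2-TZVP, the trifluoroacetyl member to one of 4.3 kcal/mol: the two lie 0.9 kcal/mol apart, too close to call. The barriers move by -2.0 kcal/mol for the difluoromethyl member and by -2.2 kcal/mol for the trifluoroacetyl member between M06-2X/def2-TZVP and ωB97M-V/def2-TZVP; the gap between the two, counted as the trifluoroacetyl member's barrier less the difluoromethyl member's, changes from +1.1 kcal/mol to +0.9 kcal/mol, by 0.2 kcal/mol. With 363 pairs of 281 reactions of this class counted, by size, the median move is 1.9 kcal/mol for a barrier and 0.1 kcal/mol for a gap, and eight gaps of ten move by 0.4 kcal/mol or less; the order that is called at M06-2X/def2-TZVP, in 131 pairs, stands at ωB97M-V/def2-TZVP in 108, is turned round in none and is too close to call in 23; this pair is among those counted. For a further pair of this class, the estimate of the gap at ωB97M-V/def2-TZVP is the gap at M06-2X/def2-TZVP, to within 0.4 kcal/mol in eight cases of ten; a single barrier is another matter: its median move, 1.9 kcal/mol, is at least twice the gap's, 0.1 kcal/mol; these numbers are on the change of level alone, not on how true either level is. The gap of this pair moves by 0.2 kcal/mol, which lies within the 0.4 kcal/mol that covers eight cases of ten; and the order that is called at M06-2X/def2-TZVP cannot be called at ωB97M-V/def2-TZVP.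

How often such an estimate holds was counted on some computed cases of the class; for further cases it may hold less often.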